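What can the drawing vouch for before any energy is asked about? The step is written `N#CC[C:6]#[N+:4][S-:8].c1coc([CH:5]=[O:7])n1>>N#CC[C:6]1=[N:4][S:8][O:7][C@@H:5]1c1ncco1`. In the first partner, C6 carries a methylene group with a cyano group on it. C6 is triple-bonded to N4, which bears the formal plus charge and is bonded to S8, which bears the formal minus charge. In the second partner, C5 is an aldehyde carbon, double-bonded to O7 and carrying one hydrogen. It stands on a five-membered ring, on the ring carbon between the ring oxygen and the ring nitrogen. What has to change? C6-C5 forms and S8-O7 forms, so a new five-membered ring closes through C6, N4, S8, O7 and C5. C5-O7 drops to a single bond, and C6-N4 is drawn double on the right.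

As drawn, from left to right, this step is a 1,3-dipolar cycloaddition of a nitrile sulfide to a carbonyl group.

This way round is one of two ways in which these two partners could add; calculation alone does not settle which way such partners take in an experiment.

The drawing leaves three questions open. What does a change of level do to the barrier? How high is that barrier at each level? What separates the two sides of the step in energy?

The saddle point and the minima on both sides were optimised at B3LYP-D3(BJ)/def2-SVP, in the gas phase. Every other level here is a single point on those geometries. Unless something else is named, an energy here is an electronic energy at B3LYP-D3(BJ)/def2-SVP in the gas phase and a barrier is counted from the separated molecules.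

Begin with the shifts, and take M06-2X/6-311+G(d,p) first. In the calculation, set against B3LYP-D3(BJ)/def2-SVP, M06-2X/6-311+G(d,p)//B3LYP-D3(BJ)/def2-SVP raises the barrier, counted from the separated molecules, by 5.6 kcal/mol; both barriers are in electronic energy in the gas phase. What has to be known next is the figure for M06-2X/6-31G(d). On those same structures, set against B3LYP-D3(BJ)/def2-SVP, M06-2X/6-31G(d)//B3LYP-D3(BJ)/def2-SVP raises the barrier, counted from the separated molecules, by 5.0 kcal/mol; both barriers are in electronic energy in the gas phase. Then comes a level with another functional and another basis set, PBE0-D3(BJ)/def2-TZVP. Here, set against B3LYP-D3(BJ)/def2-SVP, PBE0-D3(BJ)/def2-TZVP//B3LYP-D3(BJ)/def2-SVP moves the barrier, counted from the separated molecules, by 0.2 kcal/mol: the two values count as about the same; both barriers are in electronic energy in the gas phase. Two levels remain, and they share one functional under two basis sets. For the first of them, set against B3LYP-D3(BJ)/def2-SVP, ωB97X-D/6-311+G(d,p)//B3LYP-D3(BJ)/def2-SVP raises the barrier, counted from the separated molecules, by 5.4 kcal/mol; both barriers are in electronic energy in the gas phase. For the second, set against B3LYP-D3(BJ)/def2-SVP, ωB97X-D/def2-SVP//B3LYP-D3(BJ)/def2-SVP raises the barrier, counted from the separated molecules, by 3.3 kcal/mol; both barriers are in electronic energy in the gas phase.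

A shift is only a difference, so a sceptic still wants the barriers themselves. In the calculation, level after level on the same structures (the saddle point and the minima on both sides, from B3LYP-D3(BJ)/def2-SVP), the barrier in electronic energy above the separated molecules in the gas phase reads 6.7 kcal/mol at B3LYP-D3(BJ)/def2-SVP, 12.3 kcal/mol at M06-2X/6-311+G(d,p), 11.7 kcal/mol at M06-2X/6-31G(d), 6.9 kcal/mol at PBE0-D3(BJ)/def2-TZVP, 12.1 kcal/mol at ωB97X-D/6-311+G(d,p) and 10.0 kcal/mol at ωB97X-D/def2-SVP.

One question is left: what lies between the two sides of the step, with each side relaxed? The calculation arrives at a -21.2 kcal/mol reaction energy in electronic energy between the separate, relaxed molecules of the two sides at B3LYP-D3(BJ)/def2-SVP in the gas phase. Next comes a -24.6 kcal/mol reaction energy in electronic energy between the separate, relaxed molecules of the two sides at M06-2X/6-311+G(d,p)//B3LYP-D3(BJ)/def2-SVP in the gas phase. Beside it stands a -27.6 kcal/mol reaction energy in electronic energy between the separate, relaxed molecules of the two sides at M06-2X/6-31G(d)//B3LYP-D3(BJ)/def2-SVP in the gas phase. The next entry is a -31.0 kcal/mol reaction energy in electronic energy between the separate, relaxed molecules of the two sides at PBE0-D3(BJ)/def2-TZVP//B3LYP-D3(BJ)/def2-SVP in the gas phase. Then there is a -23.7 kcal/mol reaction energy in electronic energy between the separate, relaxed molecules of the two sides at ωB97X-D/6-311+G(d,p)//B3LYP-D3(BJ)/def2-SVP in the gas phase. The sequence closes with a -26.4 kcal/mol reaction energy in electronic energy between the separate, relaxed molecules of the two sides at ωB97X-D/def2-SVP//B3LYP-D3(BJ)/def2-SVP in the gas phase.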